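`C=C[N:6]=[N+:4]=[N-:1].C[C:2](C)=[CH2:3]`

The azide carries a vinyl group on N6, so its nitrogen chain N6, N4, N1 has one substituted end and one end, N1, with no substituent. As drawn, N4 in the middle of the chain bears the formal positive charge and N1 the formal negative one. In the alkene, C2 carries two methyl groups and C3 is a methylene end with two hydrogens. The reaction as drawn is `C=C[N:6]=[N+:4]=[N-:1].C[C:2](C)=[CH2:3]>>C=C[N:6]1[N:4]=[N:1][C:2](C)(C)[CH2:3]1`. Reading across the arrow, the labelled atoms end up in one ring of five atoms, running N6, N4, N1, C2, C3 and back to N6. Two bonds form, N6-C3 and N1-C2, so each end of the nitrogen chain takes one alkene carbon. The pairing is specific: N6, with its vinyl group, goes to the methylene end C3, and N1 goes to C2, the carbon with the two methyl groups. C2 ends up with no hydrogen: its neighbours are N1, C3 and the two methyl carbons. C3 remains a methylene, now bonded to N6 and C2. N6-N4 drops to a single bond, and C3-C2 drops to a single bond. N4-N1 is drawn double on both sides of the arrow, and the product as drawn bears no formal charge on any atom. The vinyl group appears unchanged in the product, with its carbon-carbon double bond intact and its bond to N6 in place.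

Energies are electronic, at B3LYP-D3(BJ)/def2-SVP; the barrier is counted from the complex of the two partners; each number in a solvent rests on single points at the gas-phase geometries and is set against the gas phase; 0.5 kcal/mol or less counts as about the same. At the saddle point the reacting atoms N6, N4, N1, C2 and C3 form a ring of five atoms. For this step the calculation gives a barrier of 20.1 kcal/mol in the gas phase. The two methyl groups on C2 and the vinyl group on N6 stand outside that ring. The conductor-like model raises the barrier by 0.3 kcal/mol in acetonitrile and raises it by 0.2 kcal/mol in toluene: both count as about the same as in the gas phase. The two bonds under formation at the saddle point are N6-C3 and N1-C2. SMD lowers the barrier by 0.4 kcal/mol in acetonitrile and lowers it by 0.8 kcal/mol in toluene: the first counts as about the same as in the gas phase. For toluene SMD leaves the barrier 1.0 kcal/mol below the conductor-like model's, the larger of the two gaps between the models. Charges are IAO charges. The labelled atoms are the azide nitrogens N6, N4 and N1 and the alkene carbons C2 and C3; at them N6-C3 and N1-C2 form, and N6-N4 and C3-C2 drop to single bonds. The labelled atoms bear 0.31 e less charge, whatever its sign, at the transition state than at the reactant end of the path. Take 100 steps computed alike whose labelled atoms bear over 0.10 e less charge, signs aside, at the transition state: acetonitrile in the conductor-like model lowers the barrier in 31 of them, leaves it about the same in 36 and raises it in 33; this step is among the 36 with about the same barrier; in SMD acetonitrile leaves this step's barrier about the same.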